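The bonds in question can be read from the labels of the drawn reaction, `COC(=O)[C:3]#[N+:7][S-:9].C[C:2](C)=[CH:8]C=O>>COC(=O)[C:3]1=[N:7][S:9][C:2](C)(C)[C@@H:8]1C=O`. C3-C8 forms, joining the carbon that carries the ester group to the carbon that carries the aldehyde group. S9-C2 forms as well, joining the sulfur to the carbon with two methyl groups. C3-N7 is drawn triple on the left and double on the right, and C8-C2 drops to a single bond. C3, N7, S9, C2 and C8 then make up a ring of five atoms in the product.

The step drawn here, read from left to right, is a 1,3-dipolar cycloaddition of a nitrile sulfide to an alkene.

The saddle point and the minima on both sides were optimised at B3LYP-D3(BJ)/def2-SVP, and every other level here is a single point on those structures. How high is the barrier at the optimisation level, and what does each of the other levels give for it?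

The optimisation level comes first. For all that comes, barriers are counted from the separated molecules; unless something else is named they are given in electronic energy, in the gas phase, at B3LYP-D3(BJ)/def2-SVP. Here the calculation finds a barrier of 3.4 kcal/mol in electronic energy above the separated molecules at B3LYP-D3(BJ)/def2-SVP in the gas phase. For the whole step the result is a reaction energy of -42.5 kcal/mol in electronic energy between the separate, relaxed molecules of the two sides at B3LYP-D3(BJ)/def2-SVP in the gas phase.

What does B3LYP/6-31G(d) give on these structures? On those geometries the calculation comes to a barrier of 14.2 kcal/mol in electronic energy above the separated molecules at B3LYP/6-31G(d)//B3LYP-D3(BJ)/def2-SVP in the gas phase. The step as a whole comes out with a reaction energy of -32.6 kcal/mol in electronic energy between the separate, relaxed molecules of the two sides at B3LYP/6-31G(d)//B3LYP-D3(BJ)/def2-SVP in the gas phase. In electronic energy in the gas phase, the change from B3LYP-D3(BJ)/def2-SVP to B3LYP/6-31G(d)//B3LYP-D3(BJ)/def2-SVP raises the barrier, counted from the separated molecules, by 10.8 kcal/mol.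

Next comes PBE0-D3(BJ)/def2-SVP, which shares its basis set with the optimisation level. What is the barrier there? This level has a barrier of 3.0 kcal/mol in electronic energy above the separated molecules at PBE0-D3(BJ)/def2-SVP//B3LYP-D3(BJ)/def2-SVP in the gas phase. For the step it has a reaction energy of -51.8 kcal/mol in electronic energy between the separate, relaxed molecules of the two sides at PBE0-D3(BJ)/def2-SVP//B3LYP-D3(BJ)/def2-SVP in the gas phase. In electronic energy in the gas phase, the change from B3LYP-D3(BJ)/def2-SVP to PBE0-D3(BJ)/def2-SVP//B3LYP-D3(BJ)/def2-SVP moves the barrier, counted from the separated molecules, by 0.5 kcal/mol, which counts as about the same.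

Two levels remain, each with a basis set of its own. What does M06-2X/6-311+G(d,p) give? The computed values are a barrier of 7.2 kcal/mol in electronic energy above the separated molecules at M06-2X/6-311+G(d,p)//B3LYP-D3(BJ)/def2-SVP in the gas phase and a reaction energy of -50.0 kcal/mol in electronic energy between the separate, relaxed molecules of the two sides at M06-2X/6-311+G(d,p)//B3LYP-D3(BJ)/def2-SVP in the gas phase. In electronic energy in the gas phase, the change from B3LYP-D3(BJ)/def2-SVP to M06-2X/6-311+G(d,p)//B3LYP-D3(BJ)/def2-SVP raises the barrier, counted from the separated molecules, by 3.8 kcal/mol.

And ωB97M-V/def2-TZVP? On the same geometries the calculation arrives at a barrier of 7.8 kcal/mol in electronic energy above the separated molecules at ωB97M-V/def2-TZVP//B3LYP-D3(BJ)/def2-SVP in the gas phase. Its value for the step is a reaction energy of -53.3 kcal/mol in electronic energy between the separate, relaxed molecules of the two sides at ωB97M-V/def2-TZVP//B3LYP-D3(BJ)/def2-SVP in the gas phase. In electronic energy in the gas phase, the change from B3LYP-D3(BJ)/def2-SVP to ωB97M-V/def2-TZVP//B3LYP-D3(BJ)/def2-SVP raises the barrier, counted from the separated molecules, by 4.4 kcal/mol.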